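The reaction `Clc1cccc([C:4]2=[CH:7][CH2:1][CH:11]=[CH:6][CH2:10]2)c1>>Clc1cccc(-[c:4]2[cH:7][cH:1][cH:11][cH:6][cH:10]2)c1.[H][H]` calls for two bonds to break and one to form: H1-C1 and C10-H10 break, and H1-H10 forms. No carbon-carbon bond breaks or forms; every change among the carbons is a change of bond order. Read around the ring of the reactant, the six carbons run C4, C7, C1, C11, C6, C10, and the ring closes from C10 back to C4. Double bonds stand at C7-C4 and C6-C11, so the ring is a cyclohexadiene. C1 and C10 are the two saturated ring carbons, each with two hydrogens as drawn, and each gives up one: H1 from C1, H10 from C10. C1 and C10 lie opposite each other, with C7 and C4 on one side of the ring and C11 and C6 on the other. H1 and H10 therefore begin on carbons that share no bond, and the new bond H1-H10 links atoms from opposite ends of the ring. The ring carbon C4 carries a chlorophenyl group, with the chlorine meta to the bond between the two rings; that group holds no labelled atom, and none of its bonds changes. With H1 and H10 gone, C1 and C10 each keep one hydrogen and the ring is a benzene ring, so the products are a chlorobiphenyl and a hydrogen molecule. C1-C7, C1-C11, C4-C10 and C10-C6, single bonds in the reactant, gain double-bond character; C7-C4 and C6-C11, double bonds in the reactant, lose double-bond character. All nine bond changes belong to one step, with one saddle point between the minimum of the reactant and that of the products.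

Energies are electronic, at B3LYP-D3(BJ)/def2-SVP; the barrier is counted from the minimum at the reactant end of the path; each number in a solvent rests on single points at the gas-phase geometries and is set against the gas phase; 0.5 kcal/mol or less counts as about the same. The calculation gives this step a barrier of 46.3 kcal/mol in the gas phase. Acetonitrile lowers the barrier by 0.3 kcal/mol in the conductor-like model and lowers it by 0.1 kcal/mol in SMD: both count as about the same as in the gas phase. Toluene lowers the barrier by 0.2 kcal/mol in the conductor-like model and raises it by 0.1 kcal/mol in SMD: both count as about the same as in the gas phase. Between the two solvents in the conductor-like model the barrier differs by 0.1 kcal/mol, which counts as about the same. Charges are IAO charges. As drawn, the named atoms are the ring carbons C1, C10, C4, C6, C7 and C11 and the hydrogens H1 and H10, and the bonds that change at them are H1-C1 and C10-H10, which break, H1-H10, which forms, and the ring bonds C1-C7, C1-C11, C4-C10, C10-C6, C7-C4 and C6-C11, whose bond orders change. The named atoms bear 0.35 e less charge, whatever its sign, at the transition state than at the reactant end of the path. Of every 100 steps computed alike whose named atoms bear over 0.10 e less charge, signs aside, at the transition state, acetonitrile in the conductor-like model lowers the barrier in 31, leaves it about the same in 36 and raises it in 33: this step is one of the 36 with about the same barrier; in SMD acetonitrile leaves this step's barrier about the same.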